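`FC(F)(F)[C:3]([CH:4]=[CH2:8])=[CH2:6].Fc1ccc(C[CH:2]=[O:9])cc1`

Study notes on one cycloaddition step, for rereading later. C3 carries the trifluoromethyl group and sits inside the diene, bonded to C4 and to the methylene end C6. C4 bears one hydrogen and links to the other methylene end, C8. On the other partner, C2 is the aldehyde carbon, double-bonded to O9, and it carries a methylene group leading to a para-fluorophenyl ring.

Drawn in full, the step is `FC(F)(F)[C:3]([CH:4]=[CH2:8])=[CH2:6].Fc1ccc(C[CH:2]=[O:9])cc1>>Fc1ccc(C[C@@H:2]2[CH2:8][CH:4]=[C:3](C(F)(F)F)[CH2:6][O:9]2)cc1`.

As drawn, from left to right, this step is a hetero-Diels-Alder reaction of a diene with a heterodienophile.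

Two bonds form, C8-C2 and C6-O9. C4-C3 rises to a double bond, while C8-C4, C3-C6 and C2-O9 each drop to a single bond. The product ring has six atoms: O9, C2, C8, C4, C3 and C6. The transition state is exo, and its reacting atoms form a ring of six atoms.

What would these structures lead one to expect? The forecaster reasoned that the trifluoromethyl group on C3 would drain electron density from the diene and that the carbonyl would be an electron-poor partner too. With neither partner activated, the barrier should sit near the upper end of what uncatalyzed thermal cycloadditions of carbonyl compounds show. The forecaster argued that exchanging a carbonyl double bond for a carbon-oxygen single bond would pay less than the all-carbon case. It expected a moderately exothermic step.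

Now the energies. Unless something else is named, an energy here is an electronic energy at ωB97M-V/def2-TZVP on geometries from B3LYP-D3(BJ)/def2-SVP in the gas phase and a barrier is counted from the separated molecules.

The calculation places the saddle point at a barrier that comes to 23.0 kcal/mol in electronic energy above the separated molecules at ωB97M-V/def2-TZVP//B3LYP-D3(BJ)/def2-SVP in the gas phase.

The blind forecast of 30.0 kcal/mol for the barrier in electronic energy above the separated molecules at ωB97M-V/def2-TZVP//B3LYP-D3(BJ)/def2-SVP in the gas phase came out 7.0 kcal/mol too high.

That figure is bare electronic energy, and the other kinds of energy belong to the same saddle point. Zero-point energy is the vibrational energy that a molecule keeps even in its lowest state. Taking that term on board leaves a barrier that comes to 25.0 kcal/mol in electronic energy with zero-point energy above the separated molecules at ωB97M-V/def2-TZVP//B3LYP-D3(BJ)/def2-SVP in the gas phase. Next in the sequence stands a barrier that comes to 24.1 kcal/mol in enthalpy above the separated molecules at ωB97M-V/def2-TZVP//B3LYP-D3(BJ)/def2-SVP in the gas phase. The free-energy stage brings a barrier that comes to 38.5 kcal/mol in free energy (harmonic, 1 atm) above the separated molecules at ωB97M-V/def2-TZVP//B3LYP-D3(BJ)/def2-SVP in the gas phase. Swapping the treatment of the low modes gives a barrier that comes to 39.7 kcal/mol in free energy (low modes after Grimme, 1 atm) above the separated molecules at ωB97M-V/def2-TZVP//B3LYP-D3(BJ)/def2-SVP in the gas phase. Changing the standard state gives a barrier that comes to 36.6 kcal/mol in free energy (harmonic, 1 M) above the separated molecules at ωB97M-V/def2-TZVP//B3LYP-D3(BJ)/def2-SVP in the gas phase, and the low-mode version of that gives a barrier that comes to 37.8 kcal/mol in free energy (low modes after Grimme, 1 M) above the separated molecules at ωB97M-V/def2-TZVP//B3LYP-D3(BJ)/def2-SVP in the gas phase.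

Now the zero of the count. The two partners also form a complex, the minimum at the reactant end of the path. Starting from that minimum, the calculation has a barrier that comes to 29.7 kcal/mol in electronic energy above the complex of the two partners at ωB97M-V/def2-TZVP//B3LYP-D3(BJ)/def2-SVP in the gas phase. The same start yields a barrier that comes to 32.3 kcal/mol in free energy (harmonic, 1 atm) above the complex of the two partners at ωB97M-V/def2-TZVP//B3LYP-D3(BJ)/def2-SVP in the gas phase.

On the smaller basis, counted from the complex of the two partners the barrier in electronic energy at B3LYP-D3(BJ)/def2-SVP in the gas phase is 9.7 kcal/mol higher than counted from the separated molecules.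

The depth of the complex is no sharp number here: in a double-zeta basis close partners borrow each other's basis functions, and that lowers both the complex and the transition state by a few kcal/mol against the separated molecules.

Last comes where the step leads. The path closes with a -24.2 kcal/mol reaction energy in electronic energy between the minima at the two ends of the path at ωB97M-V/def2-TZVP//B3LYP-D3(BJ)/def2-SVP in the gas phase. The geometry method has a -21.7 kcal/mol reaction energy in electronic energy between the minima at the two ends of the path at B3LYP-D3(BJ)/def2-SVP in the gas phase. The separated species have a -30.9 kcal/mol reaction energy in electronic energy between the separate, relaxed molecules of the two sides at ωB97M-V/def2-TZVP//B3LYP-D3(BJ)/def2-SVP in the gas phase.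

The blind forecast of -20.0 kcal/mol for the reaction energy in electronic energy between the separate, relaxed molecules of the two sides at ωB97M-V/def2-TZVP//B3LYP-D3(BJ)/def2-SVP in the gas phase came out 10.9 kcal/mol too high.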